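`CC(C)/[CH:9]=[S+:6]/[O-:2].Brc1ccc([C:3]#[CH:5])cc1>>CC(C)[C@H:9]1[S:6][O:2][C:3](c2ccc(Br)cc2)=[CH:5]1`

`CC(C)/[CH:9]=[S+:6]/[O-:2].c1ccc([C:3]#[CH:5])nc1>>CC(C)[C@H:9]1[S:6][O:2][C:3](c2ccccn2)=[CH:5]1`

The two reactions shown share their class: either one, taken from left to right as drawn, is a 1,3-dipolar cycloaddition of a sulfine (a thiocarbonyl oxide) to an alkyne.

One group separates the two drawings: C3 bears a 4-bromophenyl group in the 4-bromophenyl member and a 2-pyridyl group in the 2-pyridyl member. On the left-hand side of each reaction stand two separate molecules. One is the same sulfine in both: C9 carries a hydrogen and an isopropyl group and is double-bonded to S6, which carries O2, with a formal plus charge on S6 and a formal minus charge on O2. The other is a terminal alkyne, with a triple bond between C3 and C5 and a hydrogen on C5. On the right-hand side stands one molecule, a five-membered ring that runs C9, S6, O2, C3, C5 and back to C9, with both formal charges gone. In both members the right-hand side has two bonds that the left-hand side lacks: C9-C5 and O2-C3. No bond is gone altogether. C9-S6 drops to a single bond. C5-C3 is triple on the left-hand side and double on the right-hand side, where it lies in the ring. The changed group stands directly on C3, an atom whose bonds change: on an alkyne carbon on the left-hand side, and on a ring carbon bonded to O2 on the right-hand side. In the 2-pyridyl group the ring nitrogen is next to the carbon attached to C3; in the 4-bromophenyl group the bromine is on the ring carbon opposite that attachment.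

The four reaction energies are electronic energies, computed for the gas phase; one definition serves both members: right-hand side less left-hand side, taken between the separate, relaxed molecules of the two sides; the structures of reactants and products were optimised once, at B3LYP-D3(BJ)/def2-SVP, and both levels use them; two reaction energies within 1.0 kcal/mol of each other are too close to call; otherwise the more negative one is named as the lower.

The 4-bromophenyl member has a reaction energy of -67.2 kcal/mol at B3LYP-D3(BJ)/def2-SVP, the 2-pyridyl member one of -70.8 kcal/mol: the 2-pyridyl member is lower in reaction energy by 3.6 kcal/mol.

At ωB97M-V/def2-TZVP the 4-bromophenyl member shows a reaction energy of -54.3 kcal/mol, the 2-pyridyl member one of -57.3 kcal/mol, so that the 2-pyridyl member lies 3.0 kcal/mol lower.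

The 2-pyridyl member's reaction energy less the 4-bromophenyl member's equals the energy of an exchange on paper, in which the 2-pyridyl member's reaction runs forwards and the 4-bromophenyl member's backwards.

The shifts from B3LYP-D3(BJ)/def2-SVP to ωB97M-V/def2-TZVP are +12.9 kcal/mol (the 4-bromophenyl member) and +13.5 kcal/mol (the 2-pyridyl member); the difference reads -3.6 kcal/mol at B3LYP-D3(BJ)/def2-SVP and -3.0 kcal/mol at ωB97M-V/def2-TZVP and so changes by 0.6 kcal/mol.

The count for this class covers 617 pairs built from 500 reactions: 0.6 kcal/mol is the median size of a difference's change, 11.7 kcal/mol that of a reaction energy's shift; in eight pairs out of ten the change is 1.9 kcal/mol or less; ranking is possible at B3LYP-D3(BJ)/def2-SVP for 470 pairs: at ωB97M-V/def2-TZVP the ranking comes out the same in 400, opposite in none, too close to call in 70; this pair was itself counted for the class.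

If a pair is a new one of this class, carry the difference at B3LYP-D3(BJ)/def2-SVP over unchanged; eight times out of ten the difference at ωB97M-V/def2-TZVP lies within 1.9 kcal/mol of that; of the 470 ranked pairs the ranking survives in 400; a difference changes by 0.6 kcal/mol in the median, a reaction energy on its own shifts by 11.7 kcal/mol: at least twice as much; the accuracy of either level is not what these counts test.

This pair: a change of 0.6 kcal/mol in the difference, within the 1.9 kcal/mol that covers eight pairs in ten; the ranking is the same both times: the 2-pyridyl member lies lower at B3LYP-D3(BJ)/def2-SVP and at ωB97M-V/def2-TZVP.

How often such an estimate holds was counted on some computed cases of the class; for further cases it may hold less often.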